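Which bonds have to be made and broken in `CN(C)C(=O)[C:7]1=[CH:5][C@@H:6]([SiH3:2])[CH:3]=[CH:1]1>>CN(C)C(=O)[C:7]1=[CH:1][C@H:3]([SiH3:2])[CH:6]=[CH:5]1`? Si2-C3 forms and Si2-C6 breaks. The step drawn here, read from left to right, is a [1,5]-sigmatropic shift of a silyl group around a cyclopentadiene ring.

Now walk round the reactant with me. What is it? It is a ring of five carbon atoms, C7, C5, C6, C3 and C1, closed by a single bond from C1 back to C7. The two double bonds of the ring are C7-C5 and C3-C1. Between them stands C6, the one saturated ring carbon, with single bonds to both of its ring neighbours. C6 bears the silyl group, attached through Si2, and one hydrogen.

What else sits on the ring? C7 bears a dimethylamide group, attached through its carbonyl carbon. C1, C3 and C5 each carry one hydrogen and nothing else. So the two carbons that exchange Si2, C6 and C3, hold no group beyond silicon and hydrogen.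

Where does the amide stand relative to them? C7 is bonded to C5, and C5 is bonded to C6, so the amide-bearing carbon lies two bonds from the carbon that holds silicon. C3 is the other ring neighbour of C6. Si2 therefore moves to the neighbour that has no bond to C7.

And the product? C3 now holds Si2 and its one hydrogen, and C6 keeps a hydrogen alone. The double bonds have to shift as well. C6-C5 rises to a double bond, and C1-C7 rises to a double bond. C3-C1 drops to a single bond, and C7-C5 drops to a single bond. The dimethylamide group stays on C7, whose double bond now runs to C1.

How does the new silyl-bearing carbon stand to the amide? C3 is bonded to C1, and C1 is bonded to C7, so it too lies two bonds from C7. Read without the labels, the two structures have the same ring and the same groups in the same sequence. They differ in the mark of chirality at the silyl-bearing carbon.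

Energies are electronic, at B3LYP-D3(BJ)/def2-SVP in the gas phase, counted from the minimum at the reactant end of the path; how far a bond has come means the share made of its change in Wiberg bond order between the path's two ends. The step has a barrier of 13.9 kcal/mol and a reaction energy of +0.4 kcal/mol. The saddle point in numbers: Si2-C3 2.16 Å (bond order 0.42) and Si2-C6 2.16 Å (bond order 0.42). On the mean the two forming and breaking bonds have come 50% of their way at the saddle point; the 152 steps of its class computed alike show a median of 51%, eight of ten between 49% and 54%: this step lies at the lower edge of that span. Halved at the median of their reaction energies, +1.4 kcal/mol, these steps show a median of 50% at the saddle points of the half with the lower reaction energies and of 52% in the other half: in this class the bonds have come less far at the saddle points of the steps with the lower reaction energies; this step is of the half with the lower reaction energies. Three classes computed alike, in the order of their median reaction energies, each with that median and with the median of how far the bonds have come at its saddle points: a 1,3-dipolar cycloaddition of an azomethine imine to an alkene, 120 steps: -37.5 kcal/mol, 31%; a retro-Diels-Alder loss of an alkene from a bicyclooctadiene to an arene, 43 steps: -10.3 kcal/mol, 50%; this step's class, 152 steps: +1.4 kcal/mol, 51%.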